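`COB(OC)[C:6]1=[CH:4][C@@H:8]2[C:10](C)=[CH:2][C@H:9]1[C:11](=O)[O:1]2`

What has to happen to the bonds C9-C11 and C8-O1 in `COB(OC)[C:6]1=[CH:4][C@@H:8]2[C:10](C)=[CH:2][C@H:9]1[C:11](=O)[O:1]2>>COB(OC)[c:6]1[cH:9][cH:2][c:10](C)[cH:8][cH:4]1.O=[C:11]=[O:1]`, and how high is the barrier?

As drawn, from left to right, this step is a retro-Diels-Alder loss of carbon dioxide from the bicyclic adduct of a 2-pyrone and an alkyne.

C9-C11 and C8-O1 are the two bonds that break, and no new bond joins atoms that stand apart in the reactant. Look at the reactant as a bicycle with C8 and C9 as its bridgeheads, each bearing one hydrogen. Three bridges of two atoms link them. One bridge is C4 and C6, joined by a double bond, with C4 on C8 and C6 on C9; C6 bears the dimethoxyboryl group and C4 a hydrogen. Another bridge is C10 and C2, also joined by a double bond, with C10 on C8 and C2 on C9; C10 bears a methyl group and C2 a hydrogen. The remaining bridge is the lactone link, with O1 on C8 and C11 on C9, and C11 also carries a carbonyl oxygen.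

Cutting C9-C11 and C8-O1 releases this lactone link as carbon dioxide, in which O1-C11 rises to a double bond. In the reactant, C2-C10 and C6-C4 are double, while C9-C2, C9-C6, C10-C8 and C8-C4 are single. In the product these six bonds make up one benzene ring, with the dimethoxyboryl group on C6 and the methyl group across the ring on C10.

Electronic energies in the gas phase, barriers from the reactant at its lowest located minimum; both levels on geometries from B3LYP-D3(BJ)/def2-SVP. 16.8 kcal/mol at B3LYP-D3(BJ)/def2-SVP, 14.5 kcal/mol at B3LYP-D3(BJ)/def2-TZVP: this step's barrier moves by -2.3 kcal/mol between the two. Eight of ten of the 357 steps of its class computed alike show a move between -2.0 kcal/mol and -1.3 kcal/mol, with a median of -1.6 kcal/mol: this step lies under the lower end of that span. For a next step of this class computed alike, add the class's median to its barrier at B3LYP-D3(BJ)/def2-SVP and allow 0.4 kcal/mol either way for the barrier at B3LYP-D3(BJ)/def2-TZVP: eight of ten or more of the counted steps lay inside. Taken as it is, this step's barrier at B3LYP-D3(BJ)/def2-SVP misses the one at B3LYP-D3(BJ)/def2-TZVP by 2.3 kcal/mol; adding the median gives 15.2 kcal/mol and leaves 0.7 kcal/mol: outside the allowance. This step belongs to the 357 steps counted.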